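How far along its path does the saddle point of this step lie, and where does that place the step among the others of its class?

Read off the drawing `CO[C:1]1=[CH:6][C@H:4](C[Si](C)(C)C)[C:7]1=O>>CO[C:1](/[CH:6]=[CH:4]\C[Si](C)(C)C)=[C:7]=O`, the groups at the reacting atoms are these. C1 carries a methoxy group, joined through its oxygen, and has no hydrogen. C6 carries one hydrogen and has C1 and C4 as its two carbon neighbours. C4 carries one hydrogen and a trimethylsilylmethyl group: a methylene joined to a silicon atom that bears three methyl groups. C4 is also a stereocentre as drawn. C7 carries the carbonyl oxygen and has C1 and C4 as its two carbon neighbours. The methoxy group and the carbonyl oxygen therefore sit on neighbouring atoms, C1 and C7, and the trimethylsilylmethyl group sits on the other neighbour of C7. The silicon stands one carbon away from C4.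

The reactant `CO[C:1]1=[CH:6][C@H:4](C[Si](C)(C)C)[C:7]1=O` has one ring of four carbon atoms, C1, C6, C4 and C7, with a double bond between C1 and C6, and C4 is its one saturated ring atom. The product `COC(=C=O)/C=C\C[Si](C)(C)C` is an open chain.

The step drawn here, read from left to right, is an electrocyclic ring opening of a cyclobutenone to a vinylketene.

One bond breaks in this step: C7-C4, the ring bond between the carbonyl carbon and the saturated carbon. The remaining three changes are changes of order along the chain of atoms that stays connected. C7-C1 rises to a double bond. C7 then stands between C1 and its oxygen as the central carbon of the ketene. C1-C6 drops to a single bond. C6-C4 rises to a double bond, and this is the vinyl part of the product. Every substituent stays on its atom: the methoxy group on C1, the hydrogen on C6, and the hydrogen and the trimethylsilylmethyl group on C4. The product is drawn cis about C6-C4, with C1 and the methylene of the trimethylsilylmethyl group on the same side. The carbon chain of the product runs C7, C1, C6, C4. How far has C7-C4 come at the saddle point, and how does that stand beside the other steps of this class?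

A bond's progress is the share made of its change in Wiberg bond order from end to end of the path; the energies, electronic, in the gas phase, at B3LYP-D3(BJ)/def2-SVP, count from the minimum at the reactant end of the path. 34.5 kcal/mol is the barrier, +10.0 kcal/mol the reaction energy. At the saddle point C7-C4 measures 2.22 Å (bond order 0.37). There the breaking bond has come 64% of its way; in its class, 632 steps computed alike, the median is 59% and eight of ten lie between 56% and 63%: this step lies at the upper edge of that span, within a point of its end. These steps split at their median reaction energy, -1.5 kcal/mol: the half with the lower reaction energies has its saddle points at a median of 58%, the other half at 60%: in this class the bonds have come less far at the saddle points of the steps with the lower reaction energies; this step is of the half with the higher reaction energies. Three classes, computed alike and ordered by their median reaction energies, each with that median and, behind it, the median of how far the bonds have come at its saddle points: an addition of a singlet carbene to an alkyne (a cyclopropene forms), 45 steps: -66.8 kcal/mol, 26%; a 1,3-dipolar cycloaddition of a sulfine (a thiocarbonyl oxide) to an alkene, 299 steps: -30.6 kcal/mol, 37%; this step's class, 632 steps: -1.5 kcal/mol, 59%. A next step of this step's class has 4 points to allow for around the class's median: eight of ten or more of its steps keep within that; less far the lower that next step's reaction energy. At the more reliable ωB97M-V/def2-TZVP the median reaction energy for the 1,3-dipolar cycloaddition of a sulfine to an alkene would be about -27 kcal/mol in place of -30.6 kcal/mol.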